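The bonds to make and break, in the reaction `O=C[O:3][CH:7]1C[CH2:4]1>>O=C[O+:3]=[C-:7]C[CH3:4]`, are C4-H7, C7-H7 and C7-C4.

A carbon-hydrogen bond forms, a carbon-carbon bond breaks, a carbon-hydrogen bond breaks and a carbon-oxygen single bond becomes a double bond: this step and the other members of its class, steps that start from one molecule, taken from two public data sets and computed anew, share this pattern of bonds. In the steps of one class the same bonds change and the same ones share an atom; the members have at most 10 non-hydrogen atoms.

What is the reactant? It is cyclopropyl formate, an ester with a formyl group on O3 and with O3 on C7, a carbon of a three-membered ring. Besides O3 and its two ring bonds, C7 carries H7. C4 is a ring methylene, bonded to C7 and to the third ring carbon, an unlabelled methylene.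

What happens at these atoms? The C7-H7 bond breaks and the new C4-H7 bond forms, which places H7 on C4. The C7-C4 bond breaks too, and the three-membered ring opens.

What is new in the product? It is an open chain in which C4 is a methyl end, and C7 bears no hydrogen. O3-C7 rises to a double bond, drawn with a formal positive charge on O3 and a formal negative charge on C7.

What do the reacting atoms form at the saddle point? Three of the four named atoms form a ring there, and the other labelled atom lies outside it.

The two barriers told here count from the minimum at the reactant end of the path; in this class one molecule passes through the saddle point; all at B3LYP-D3(BJ)/def2-SVP in the gas phase, the geometries and harmonic frequencies too. The zero-point energy is the vibrational energy left at absolute zero; the saddle point's share less the starting point's is added to the electronic barrier. The electronic barrier of this step, 64.0 kcal/mol, becomes 60.5 kcal/mol with zero-point energy: the correction amounts to -3.5 kcal/mol. Over 199 counted steps of the class: a median correction of -4.3 kcal/mol, -5.3 kcal/mol to -3.2 kcal/mol for four in five; this step's correction lies inside that range. With only the electronic barrier of a further step in hand: take off 4.3 kcal/mol, keep 1.1 kcal/mol as margin; at least four of five counted steps lay inside. Checked on this step itself: 59.7 kcal/mol from the rule, 60.5 kcal/mol from the calculation, a distance of 0.8 kcal/mol, inside the margin.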